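In `O=[C:4]=[CH2:5].C[C:3]#[C:2]c1ccco1>>C[C:3]1=[C:2](c2ccco2)[C:4](=O)[CH2:5]1`, the four reacting carbons are C2 and C3 of the alkyne and C4 and C5 of the ketene. C2 carries a furan ring, joined through the ring carbon next to the ring oxygen, and C3 carries a methyl group. C4 is the central carbon of the ketene and bears the oxygen, while C5 is its methylene end with two hydrogens.

As drawn, from left to right, this step is a [2+2] cycloaddition of a ketene with an alkyne to a cyclobutenone.

Which bonds are new? Two bonds form, and both run between the two molecules. C5-C3 joins the methylene end to the methyl-bearing alkyne carbon, and C4-C2 joins the central carbon of the ketene to the furan-bearing alkyne carbon.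

What becomes of the bonds already there? C5-C4, the double bond between the two ketene carbons, drops to a single bond. C2-C3, a triple bond in the alkyne, is a double bond in the product. The bond from C4 to the oxygen is a double bond on both sides as drawn, and no bond breaks in this step.

What is new in the product? It holds a new ring of four carbons. Within that ring, the carbonyl group at C4 stands between the furan-bearing C2 and the methylene C5, and the furan ring and the methyl group stand on the two ends of the ring's double bond.

The geometries come from B3LYP-D3(BJ)/def2-SVP; the barriers, electronic energies in the gas phase, count from the separated molecules. From B3LYP/def2-SVP to B3LYP-D3(BJ)/def2-SVP this step's barrier goes from 27.7 kcal/mol to 21.9 kcal/mol: by -5.8 kcal/mol. For that change the class's median is -6.3 kcal/mol over 70 steps computed alike; eight of ten lie between -8.0 kcal/mol and -4.7 kcal/mol; this step lies inside that span. A next step of this class computed alike: its barrier at B3LYP/def2-SVP plus the class's median, give or take 1.7 kcal/mol, is what to expect at B3LYP-D3(BJ)/def2-SVP: it held in eight of ten or more of these steps. For this step too the sum came within the allowance: 21.4 kcal/mol, 0.5 kcal/mol from its barrier at B3LYP-D3(BJ)/def2-SVP; taken as it is, the barrier at B3LYP/def2-SVP misses that at B3LYP-D3(BJ)/def2-SVP by 5.8 kcal/mol; this step is one of the 70 steps counted.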